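`C[Si](C)(C)/[CH:9]=[CH:6]\[O:2][CH2:1]/[CH:4]=[CH:8]/C`

Six atoms carry every change of this step, and at the saddle point they close to a ring of six: C9, C6, O2, C1, C4 and C8. In the reactant `C[Si](C)(C)/[CH:9]=[CH:6]\[O:2][CH2:1]/[CH:4]=[CH:8]/C` they already stand in a chain. The silyl-bearing carbon C9 is doubly bonded to C6, C6 is bonded to the ether oxygen O2, O2 to the methylene carbon C1, C1 to C4, and C4 is doubly bonded to C8, which bears a methyl group. Only the two ends of the chain, C9 and C8, are not yet joined.

The product `C[Si](C)(C)[C@H:9]([C@H:8](C)[CH:4]=[CH2:1])[CH:6]=[O:2]` tells what has to happen. C9-C8 forms, and O2-C1 breaks. Around the ring the remaining four bonds change their order: C6-O2 rises to a double bond and makes the aldehyde, C1-C4 rises to a double bond and makes the vinyl end, C9-C6 drops to a single bond, and C4-C8 drops to a single bond. C9 and C8 both become stereocentres, one with the trimethylsilyl group, the other with the methyl group. The ring of the reacting atoms at the saddle point has the chair shape.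

The saddle point and the minima on both sides were optimised at B3LYP-D3(BJ)/def2-SVP in the gas phase; every other level enters as a single point on those structures. How high is the barrier, and by how much does the number differ when another level evaluates the same structures? As a convention, energies are given in electronic energy at B3LYP-D3(BJ)/def2-SVP in the gas phase, unless something else is named, and a barrier is counted from the reactant at its lowest located minimum.

The shifts come before the barriers. With the plain variant and another basis set, in electronic energy in the gas phase, the change from B3LYP-D3(BJ)/def2-SVP to B3LYP/6-31G(d)//B3LYP-D3(BJ)/def2-SVP raises the barrier, counted from the reactant at its lowest located minimum, by 5.9 kcal/mol. For the next level, in electronic energy in the gas phase, the change from B3LYP-D3(BJ)/def2-SVP to PBE0-D3(BJ)/def2-SVP//B3LYP-D3(BJ)/def2-SVP raises the barrier, counted from the reactant at its lowest located minimum, by 3.7 kcal/mol. For the remaining level, in electronic energy in the gas phase, the change from B3LYP-D3(BJ)/def2-SVP to M06-2X/6-311+G(d,p)//B3LYP-D3(BJ)/def2-SVP raises the barrier, counted from the reactant at its lowest located minimum, by 5.7 kcal/mol.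

Now the barriers themselves. At the geometry's own level the calculation finds a barrier of 28.0 kcal/mol in electronic energy above the reactant at its lowest located minimum at B3LYP-D3(BJ)/def2-SVP in the gas phase. The single point on the same structures yields a barrier of 33.9 kcal/mol in electronic energy above the reactant at its lowest located minimum at B3LYP/6-31G(d)//B3LYP-D3(BJ)/def2-SVP in the gas phase. Next stands a barrier of 31.6 kcal/mol in electronic energy above the reactant at its lowest located minimum at PBE0-D3(BJ)/def2-SVP//B3LYP-D3(BJ)/def2-SVP in the gas phase. The list of barriers closes with a barrier of 33.7 kcal/mol in electronic energy above the reactant at its lowest located minimum at M06-2X/6-311+G(d,p)//B3LYP-D3(BJ)/def2-SVP in the gas phase.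

What does the step release between its two ends? The optimised minima give a -14.6 kcal/mol reaction energy in electronic energy between the separate, relaxed molecules of the two sides at B3LYP-D3(BJ)/def2-SVP in the gas phase. The next level has a -9.5 kcal/mol reaction energy in electronic energy between the separate, relaxed molecules of the two sides at B3LYP/6-31G(d)//B3LYP-D3(BJ)/def2-SVP in the gas phase. Then comes a -15.7 kcal/mol reaction energy in electronic energy between the separate, relaxed molecules of the two sides at PBE0-D3(BJ)/def2-SVP//B3LYP-D3(BJ)/def2-SVP in the gas phase. The remaining single point has a -16.0 kcal/mol reaction energy in electronic energy between the separate, relaxed molecules of the two sides at M06-2X/6-311+G(d,p)//B3LYP-D3(BJ)/def2-SVP in the gas phase.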